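Notes on this pair. The chloro member: `[CH:1]#[N+:8][O-:4].O=C1CCC[CH:6]=[C:2]1Cl>>O=C1CCC[C@@H:6]2[CH:1]=[N:8][O:4][C@:2]12Cl`. The fluoro member: `[CH:1]#[N+:8][O-:4].O=C1CCC[CH:6]=[C:2]1F>>O=C1CCC[C@@H:6]2[CH:1]=[N:8][O:4][C@:2]12F`. One class holds both reactions shown: taken from left to right as drawn, either one is a 1,3-dipolar cycloaddition of a nitrile oxide to an alkene.

Same in both: the partner on the left-hand side and the labelled atoms that take part. That partner is the nitrile oxide, a three-atom chain C1, N8, O4, with a hydrogen on C1, a triple bond C1-N8, a formal plus charge on N8 and a formal minus charge on O4. The other molecule on the left is a six-membered ring ketone with a double bond C6-C2, and C2 is bonded to the ketone carbon.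

On the right-hand side of each reaction stands one molecule: the six-membered ring now carries a fused five-membered ring of C1, N8, O4, C2 and C6, shared along C6-C2. New bonds for both members: C1-C6 and O4-C2. C6-C2 drops to a single bond, the triple bond C1-N8 is a double bond on the right, and the formal charges on N8 and O4 are gone. No bond between two atoms is lost outright.

The one changed group is the halogen on C2: chlorine in the chloro member, fluorine in the fluoro member. On the left it sits on C2, an alkene carbon and an atom whose bonds change. On the right it sits on that same atom, which now also carries O4 and stands at the ring fusion.

For both members the reaction energy is taken between the separate, relaxed molecules of the two sides, right-hand side less left-hand side; two reaction energies within 1.0 kcal/mol of each other are too close to call; otherwise the more negative one is named as the lower; the reaction energies compared come from the single level B3LYP-D3(BJ)/def2-SVP, for the gas phase; the same structures, optimised at B3LYP-D3(BJ)/def2-SVP, are used for both kinds of energy, and the harmonic frequencies come from that level; free energy is meant at 298.15 K, with each molecule as an ideal gas at 1 atm; both reactions join two molecules into one; the entropy lost with the free motion of two molecules enters only the free energy, with a plus sign. Taken in electronic energy, the reaction energy is -37.4 kcal/mol in the chloro member's case and -42.7 kcal/mol in the fluoro member's: a difference of 5.3 kcal/mol, and the fluoro member lies lower. The reaction energies in free energy are -20.8 kcal/mol (the chloro member) and -26.0 kcal/mol (the fluoro member); the two differ by 5.2 kcal/mol, with the fluoro member the lower. The fluoro member's reaction energy less the chloro member's equals the energy of an exchange on paper, in which the fluoro member's reaction runs forwards and the chloro member's backwards. As the kind of energy changes, the chloro member's reaction energy shifts by +16.6 kcal/mol, the fluoro member's by +16.7 kcal/mol; the difference was -5.3 kcal/mol and becomes -5.2 kcal/mol: a change of 0.1 kcal/mol. In this class, where 865 pairs of 961 reactions are counted, one reaction energy shifts by 17.2 kcal/mol and a pair's difference by 0.5 kcal/mol (median sizes); in eight pairs out of ten the difference changes by 1.0 kcal/mol at most; a lower member is named in electronic energy in 624 pairs; in free energy that member stays lower in 553, gives way in none, and the call is too close in 71; this pair is part of that count. In the case of one more pair from this class, the difference in electronic energy is kept as the estimate in free energy, with 1.0 kcal/mol either way covering eight cases out of ten; in 553 of the 624 ranked pairs the lower member stays the same; one reaction energy alone shifts by 17.2 kcal/mol in the median, at least double the 0.5 kcal/mol of a difference; agreement between the two settings is counted; the accuracy of the harmonic treatment is a separate matter. This pair: a change of 0.1 kcal/mol in the difference, within the 1.0 kcal/mol that covers eight pairs in ten; the ranking is the same both times: the fluoro member lies lower in electronic energy and in free energy.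

How often such an estimate holds was counted on some computed cases of the class; for further cases it may hold less often.

B3LYP-D3(BJ)/def2-SVP puts the electronic reaction energies too high: on the same geometries ωB97M-V/def2-TZVP gives -45.0 kcal/mol for the chloro member and -50.8 kcal/mol for the fluoro member.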